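In the reactant `N/[C:5]([N+:8]#[C:6][O-])=[CH:1]/O` the carbon C5 carries three things: an amino group, the nitrogen N8, and a double bond to C1. C1 bears a hydroxyl group and one hydrogen. N8 is drawn with a positive formal charge and a triple bond to C6, and C6 holds an oxygen drawn with a negative formal charge. The chain C1, C5, N8, C6 is therefore open, with C1 and C6 as its two ends. In the product `N[C:5]1=[N:8][C:6](=O)[CH:1]1O` these two ends are joined, so a ring has closed, and the oxygen on C6 is drawn as a carbonyl oxygen. Reading the two drawings side by side gives the list of changes. C1-C6 forms. C5-C1 drops to a single bond. C5-N8 rises to a double bond. The link N8-C6, drawn triple in the reactant, drops to a single bond. The bond from C6 to its oxygen rises to a double bond. All five changes belong to the same step, and at the saddle point the reacting atoms form a ring of four atoms. The amino group on C5 and the hydroxyl group on C1 keep their places on both sides of the arrow.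

The drawings give no height for this saddle point. How high is the barrier, and how does the number move when the functional and the basis set are exchanged while the geometries stay as they are? A convention comes before any energy: unless something else is named, an energy here is an electronic energy at B3LYP-D3(BJ)/def2-SVP in the gas phase, and a barrier is counted from the minimum at the reactant end of the path. With the geometry's own method, the calculation gives a 37.6 kcal/mol barrier in electronic energy above the minimum at the reactant end of the path at B3LYP-D3(BJ)/def2-SVP in the gas phase. The product side is described by a reaction energy of 8.3 kcal/mol in electronic energy between the minima at the two ends of the path at B3LYP-D3(BJ)/def2-SVP in the gas phase. The next functional is then applied as a single point, and the calculation gives a 37.1 kcal/mol barrier in electronic energy above the minimum at the reactant end of the path at M06-2X/def2-TZVP//B3LYP-D3(BJ)/def2-SVP in the gas phase. As for the shift, going from B3LYP-D3(BJ)/def2-SVP to M06-2X/def2-TZVP//B3LYP-D3(BJ)/def2-SVP, in electronic energy in the gas phase, moves the barrier, counted from the minimum at the reactant end of the path, by 0.5 kcal/mol, which counts as about the same. For the two ends of the path the same method yields a reaction energy of 5.2 kcal/mol in electronic energy between the minima at the two ends of the path at M06-2X/def2-TZVP//B3LYP-D3(BJ)/def2-SVP in the gas phase. The remaining functional is treated in the same way, and the calculation gives a 34.6 kcal/mol barrier in electronic energy above the minimum at the reactant end of the path at ωB97M-V/def2-TZVP//B3LYP-D3(BJ)/def2-SVP in the gas phase. Against the starting method, going from B3LYP-D3(BJ)/def2-SVP to ωB97M-V/def2-TZVP//B3LYP-D3(BJ)/def2-SVP, in electronic energy in the gas phase, lowers the barrier, counted from the minimum at the reactant end of the path, by 3.0 kcal/mol. For the ring closure as a whole this last method gives a reaction energy of 1.9 kcal/mol in electronic energy between the minima at the two ends of the path at ωB97M-V/def2-TZVP//B3LYP-D3(BJ)/def2-SVP in the gas phase.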